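In `C[C:8]1=[N+:5]([O-:1])CCC1.C[N:7]=[CH2:4]>>C[C@@:8]12CCC[N:5]1[O:1][CH2:4][N:7]2C`, C8 of the nitrone carries a methyl group and a ring methylene, N5 carries O1 and a ring methylene, N7 of the imine carries a methyl group, and C4 is a methylene end. The step drawn here, read from left to right, is a 1,3-dipolar cycloaddition of a nitrone to an imine. The left-hand reactant is a five-membered ring of one nitrogen and four carbons, three of them methylene groups. Its C8-N5 bond is drawn double, with a formal positive charge on N5 and a formal negative charge on O1. The right-hand reactant is an open-chain imine, with N7-C4 drawn double. The product is one neutral molecule of two five-membered rings that share a bond. Two bonds form: C8-N7 and O1-C4 are new. C8-N5 drops to a single bond, and N7-C4 drops to a single bond. The new ring runs through C8, N5, O1, C4 and N7, with the formal charges on N5 and O1 gone. C8 is bonded in the product to N5, N7, the methyl group and a ring methylene, and it is drawn as a stereocentre of one configuration. C4 stands as a methylene between O1 and N7. The comparison is of electronic energies in the gas phase; by reaction energy is meant the difference between the separate, relaxed molecules of the two sides; both levels are run on one set of geometries, from B3LYP-D3(BJ)/def2-SVP. This step's reaction energy is -18.0 kcal/mol at B3LYP-D3(BJ)/def2-SVP and -10.5 kcal/mol at B3LYP-D3(BJ)/def2-TZVP; that is a shift of +7.5 kcal/mol. For this class (73 counted steps), the same change of level shifts the reaction energy by +7.7 kcal/mol in the median, by +6.9 kcal/mol to +9.6 kcal/mol in eight of ten; this step is among those counted and lies inside that span. With a further step of this class in hand, add 7.7 kcal/mol to its reaction energy at B3LYP-D3(BJ)/def2-SVP to estimate the one at B3LYP-D3(BJ)/def2-TZVP, give or take 1.9 kcal/mol, as far as that span reaches from the median; such a margin covers the move from one level to the other and says nothing of the error left at the second. On this step: -18.0 kcal/mol plus 7.7 kcal/mol gives -10.3 kcal/mol; the value computed at B3LYP-D3(BJ)/def2-TZVP is -10.5 kcal/mol; the difference, 0.2 kcal/mol, is inside the margin. B3LYP-D3(BJ)/def2-TZVP puts this step's reaction energy too high: on the same geometries ωB97M-V/def2-TZVP gives -22.3 kcal/mol.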